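`C[C@:3]1(C(F)F)[CH2:7][C:5](=O)[O:6]1`

Two bonds have to be broken in this step, C7-C3 and O6-C5. Two others stay in place and change their order: C7-C5 rises to a double bond, and C3-O6 rises to a double bond. The whole reaction is `C[C@:3]1(C(F)F)[CH2:7][C:5](=O)[O:6]1>>C[C:3](C(F)F)=[O:6].O=[C:5]=[CH2:7]`.

The reactant `C[C@:3]1(C(F)F)[CH2:7][C:5](=O)[O:6]1` holds a four-membered ring of three carbons and one oxygen. C3 carries a methyl group and a difluoromethyl group and is joined within the ring to C7 and O6. C7 is a methylene carbon between C3 and C5. C5 is the carbonyl carbon of the ring, bound to O6 and to its own carbonyl oxygen. The two fluorines sit on one carbon outside the ring, and neither that carbon nor the methyl carbon is among the atoms whose bonds change.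

The two bonds to be broken are opposite sides of the ring and share no atom, so the ring comes apart into two fragments of two ring atoms each. C3 keeps O6 and its two groups, which gives the ketone `CC(=O)C(F)F`. C5 keeps C7 and its carbonyl oxygen, which gives ketene, `C=C=O`.

Three questions are open. How high is the barrier to this cleavage? Where on the path does the transition state lie? And do C7-C3 and O6-C5 change together or one after the other?

Two conventions apply from here on. Barriers are counted from the minimum at the reactant end of the path; unless something else is named they are given in electronic energy, in the gas phase, at B3LYP-D3(BJ)/def2-SVP. By bond order is meant the Wiberg bond order in the IAO basis.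

On the climb, the two distances to watch are those of C7-C3 and O6-C5. 27% into the stretch of the path in which the bonds change, the electronic energy at B3LYP-D3(BJ)/def2-SVP in the gas phase stands at 35.7 kcal/mol above the minimum at the reactant end of the path; C7-C3 is 1.94 Å long (bond order 0.77), O6-C5 is 1.48 Å long (0.85).

The next thing to look at is the top of the path. How high does it stand? The transition state presents a barrier in electronic energy above the minimum at the reactant end of the path at B3LYP-D3(BJ)/def2-SVP in the gas phase that comes to 53.7 kcal/mol. The same geometry carries a barrier in electronic energy above the minimum at the reactant end of the path at ωB97M-V/def2-TZVP//B3LYP-D3(BJ)/def2-SVP in the gas phase that comes to 57.9 kcal/mol.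

And where on the path is this saddle point? The transition state lies at 59% of the stretch of the path in which the bonds change. Judged by how far the bond changes have come, the transition state is late.

Past the saddle point, the same pair of distances can be followed on the way down toward the two products. 74% into the stretch of the path in which the bonds change, the electronic energy at B3LYP-D3(BJ)/def2-SVP in the gas phase stands at 50.6 kcal/mol above the minimum at the reactant end of the path; C7-C3 is 2.40 Å long (bond order 0.15), O6-C5 is 1.95 Å long (0.25).

How many stages lie between the ring and the two products? The path runs in one stage.

The question of the two ring bonds remains. C7-C3 is half changed at 48% of the stretch of the path in which the bonds change, and O6-C5 is half changed at 54% of that stretch.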